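Notes to self. Start with the frontier orbitals of the two molecules on the left of this drawing: `CC[C:2]1=[CH:1][CH:12]=[C:3](C)[CH2:13][CH2:11]1.[CH2:10]=[CH2:4]>>CC[c:2]1[cH:1][cH:12][c:3](C)[cH:13][cH:11]1.[CH3:10][CH3:4]`. Partner A is `CC[C:2]1=[CH:1][CH:12]=[C:3](C)[CH2:13][CH2:11]1`, which bears C1, C2, C3, H13, H11, C11, C12 and C13, and partner B is `[CH2:10]=[CH2:4]`, which bears C4 and C10. Partner A has the HOMO of partner A at -5.4 eV at B3LYP-D3(BJ)/def2-SVP and the LUMO of partner A at -0.5 eV at B3LYP-D3(BJ)/def2-SVP. Partner B has the HOMO of partner B at -7.5 eV at B3LYP-D3(BJ)/def2-SVP and the LUMO of partner B at 0.1 eV at B3LYP-D3(BJ)/def2-SVP. Which way does charge go once the partners meet? The gap from the HOMO of partner B to the LUMO of partner A at B3LYP-D3(BJ)/def2-SVP, 7.0 eV, is larger than the gap from the HOMO of partner A to the LUMO of partner B at B3LYP-D3(BJ)/def2-SVP, 5.6 eV. Keep that question open until the saddle point.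

The step drawn here, read from left to right, is a transfer of two hydrogens from a dihydroarene to an alkene, drawn as one step.

Now read the structures. Partner A is a six-membered ring. C2-C1 and C12-C3 are drawn as double bonds, and C13 and C11 are the two methylene carbons, bonded to each other. An ethyl group sits on C2, next to C11, and a methyl group sits on C3, next to C13. Two bonds form, H13-C10 and H11-C4. Two break, H13-C13 and C11-H11. C10-C4 drops to a single bond. In the ring, C13-C11, C13-C3, C11-C2 and C1-C12 gain double-bond character, while C2-C1 and C12-C3 lose theirs. Open questions: do the two hydrogens travel as a pair, or does one go on its own? Where does each hydrogen stand between its two carbons at the saddle point?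

The transition state has 1.47 Å for H13-C10 and 1.46 Å for H11-C4 and 1.30 Å for H13-C13 and 1.30 Å for C11-H11 at the transition state. For scale, the start of the path has H13-C13 at 1.10 Å at the reactant end of the path and C11-H11 at 1.11 Å. The finish has H13-C10 at 1.10 Å at the product end of the path and H11-C4 at 1.10 Å.

How far has each bond come? Bond orders are Wiberg bond orders in the IAO basis and charges are IAO charges, at B3LYP-D3(BJ)/def2-SVP. On the ring side, the bond order of H13-C13 at the transition state, 0.55, and that of C11-H11, 0.55, are about the same. On the side of partner B, the bond order of H13-C10 at the transition state, 0.38, and that of H11-C4, 0.38, are about the same. Between the two receiving carbons there is C10-C4 with a bond order of 1.43 at the transition state. On average the four forming and breaking bonds stand at 41% of their change in bond order, and the saddle point is central. As for the pair question, along the path H13-C13 and C11-H11 change together, and along the path H11-C4 and H13-C10 change together. Along the path the bonds change in one stage.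

Back to the charge question: partner A has given up 0.11 e of charge at the transition state, and partner B has taken up 0.11 e of charge at the transition state.

How high is the pass, and where does the step end? What follows is electronic energy at ωB97M-V/def2-TZVP on geometries from B3LYP-D3(BJ)/def2-SVP in the gas phase, with each barrier counted from the complex of the two partners, wherever nothing else is named. In the calculation, on the geometries optimised at B3LYP-D3(BJ)/def2-SVP, the saddle point's and those of the minima on both sides, the barrier in electronic energy above the complex of the two partners in the gas phase comes to 27.4 kcal/mol at B3LYP-D3(BJ)/def2-SVP, 26.2 kcal/mol at PBE0-D3(BJ)/def2-TZVP, 34.5 kcal/mol at ωB97X-D/6-311+G(d,p), 31.6 kcal/mol at ωB97X-D/def2-SVP and 37.1 kcal/mol at ωB97M-V/def2-TZVP. The step closes with a -37.9 kcal/mol reaction energy at ωB97M-V/def2-TZVP//B3LYP-D3(BJ)/def2-SVP in the gas phase, in electronic energy, between the minima at the two ends of the path.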